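`C[C:9](N[CH:1]=[O:4])=[C:7](C)C`

Where do the bonds change? In a ring of four atoms, C9, C1, O4 and C7, which the reacting atoms form at the saddle point of this step: `C[C:9](N[CH:1]=[O:4])=[C:7](C)C>>C[C:9]12N[CH:1]1[O:4][C:7]2(C)C`.

The steps classed with this one are steps that start from one molecule, taken from a public data set and computed anew; they share one pattern of bonds with it: a carbon-carbon bond forms, a carbon-oxygen bond forms, a carbon-carbon double bond becomes a single bond and a carbon-oxygen double bond becomes a single bond. The class takes in which changing bonds share an atom and leaves out all else in a structure; in size the members go up to 9 non-hydrogen atoms.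

What is the starting molecule? It is the open-chain formamide `C[C:7](C)=[C:9](C)N[CH:1]=[O:4]`. Its nitrogen bears one hydrogen and links the formyl carbon C1 to C9, one end of a carbon-carbon double bond whose other end is C7.

What sits at the reacting atoms? C1 bears a hydrogen and the nitrogen, and O4 is doubly bonded to it with no other neighbour. C9 bears the nitrogen and a methyl group. C7 bears two methyl groups.

Which bonds change? Two new bonds appear: C9-C1 forms and C7-O4 forms. C9-C7 drops to a single bond, and C1-O4 drops to a single bond.

What is new in the product `C[C:7]1(C)[O:4][CH:1]2N[C:9]21C`? C9, C1 and the nitrogen now make up a three-membered ring. C9, C1, O4 and C7 make up a four-membered ring, and the C9-C1 bond belongs to both rings. C1, C7 and C9 each bear four single bonds, and O4 links C1 to C7.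

The two barriers told here count from the minimum at the reactant end of the path; in this class one molecule passes through the saddle point; all at B3LYP-D3(BJ)/def2-SVP in the gas phase, the geometries and harmonic frequencies too. Vibrations keep half a quantum each even at absolute zero: the zero-point energy; its change on the way to the saddle point goes into the barrier. The electronic barrier of this step, 86.3 kcal/mol, becomes 84.0 kcal/mol with zero-point energy: the correction amounts to -2.3 kcal/mol. 107 steps of the class are counted: their median correction is -1.6 kcal/mol, and four of five run from -2.5 kcal/mol to -1.0 kcal/mol; this step's correction lies inside that range. An estimate for a further step of the class: its electronic barrier with 1.6 kcal/mol taken off, give or take 0.9 kcal/mol; at least four counted steps in five bear that out. Tried on this step: 86.3 kcal/mol with 1.6 kcal/mol taken off comes to 84.7 kcal/mol; the calculation gives 84.0 kcal/mol: 0.7 kcal/mol off, inside the margin.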